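The forecaster was handed the two structures, the bonds that change, the level and the medium, and it saw no number from the calculation. What can be read from the drawing alone? The reaction is `Br[C:1](=[CH2:9])[CH:3]=[O:7].C[C:8](c1ccc(F)cc1)=[CH2:4]>>C[C@:8]1(c2ccc(F)cc2)[CH2:9][C:1](Br)=[CH:3][O:7][CH2:4]1`.

As drawn, from left to right, this step is a hetero-Diels-Alder reaction of a heterodiene with an alkene.

Partner A is `[CH2:9]=[C:1](Br)[CH:3]=[O:7]`, which bears C1, C3, O7 and C9, and partner B is `[CH2:4]=[C:8](C)c1ccc(F)cc1`, which bears C4 and C8. C9-C8 and O7-C4 form, and the product carries a ring of six atoms: C8, C9, C1, C3, O7 and C4. Bromine stays on C1, while C8 carries the methyl group and the fluorophenyl ring.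

From these structures the forecaster reasoned that bromine and the oxygen would make partner A electron-poor. The forecaster judged partner B electron-rich because of its methyl and fluorophenyl groups, so that electrons should run from the alkene into the heterodiene. The forecaster thought it a less favourable pairing that would join the substituted carbon C8 to C9 and the bare methylene C4 to O7. The forecaster concluded that a moderate electronic match and that pairing would give a somewhat raised barrier. It reasoned that the quaternary centre forming at C8 would hold C9-C8 back. Both forming bonds should still be long at the transition state, and O7-C4 should be the shorter of them. The transition state should sit near the middle of the path.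

What has to be known before anything else? Is there one transition state for both new bonds? The calculation locates an exo one with a single imaginary frequency of 507i cm-1. Endo and exo go by the alkene's methyl group here, and not by its aryl group. The path has a single stage.

How far apart are C9 and C8 at that point? The optimised structure has a C9-C8 distance of 2.12 Å at the transition state. The forecast of 2.40 Å for C9-C8 came out 0.28 Å too long.

The same question goes to O7 and C4, and the structure has an O7-C4 distance of 2.00 Å. The forecast of 2.05 Å for O7-C4 came out 0.05 Å too long, which counts as a hit.

For scale, the path ends with a C9-C8 distance of 1.55 Å at the product end of the path and an O7-C4 distance of 1.42 Å.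

Distances alone leave open how much bonding has happened, and that needs a measure: by bond order is meant the Wiberg bond order in the IAO basis, by charge the IAO charge, at B3LYP-D3(BJ)/def2-SVP. The bond order of C9-C8 at the transition state, 0.42, and that of O7-C4, 0.40, are about the same. The drawing also demands a shift inside the old frameworks: C1-C3 rises to a double bond, and C9-C1, C3-O7 and C8-C4 drop to single bonds. How much of that shift is visible at the transition state? The computed values include a C1-C3 bond order of 1.36 at the transition state and a C9-C1 bond order of 1.40. Beside them stand a C3-O7 bond order of 1.47 and a C8-C4 bond order of 1.36.

Where, then, does this point lie on the path? Along the path C9-C8 and O7-C4 change together. C9-C8 has made 44% of its change in bond order at the transition state, and O7-C4 has made 42% of its change in bond order. On average the two forming bonds stand at 43% of their change in bond order. The blind forecast that the transition state would be central holds: the saddle point is central.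

That leaves the energies, and their terms must be fixed before any height can be read: unless something else is named, barriers are counted from the separated molecules and given in electronic energy, in the gas phase, at PBE0-D3(BJ)/def2-SVP//B3LYP-D3(BJ)/def2-SVP. Between the two sides of the reaction the calculation places a reaction energy of -37.2 kcal/mol in electronic energy between the separate, relaxed molecules of the two sides at PBE0-D3(BJ)/def2-SVP//B3LYP-D3(BJ)/def2-SVP in the gas phase.

What does it cost to reach the transition state, and who pays? The electronic distortion energy of partner B at B3LYP-D3(BJ)/def2-SVP in the gas phase, 14.9 kcal/mol, is smaller than that of partner A, 18.4 kcal/mol. The 18.4 kcal/mol of electronic energy to distort partner A, the 14.9 kcal/mol of electronic energy to distort partner B and the electronic interaction energy of -14.8 kcal/mol between them add up to the barrier of 18.5 kcal/mol in electronic energy above the separated molecules at B3LYP-D3(BJ)/def2-SVP in the gas phase.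

The height still to be named is a barrier of 17.0 kcal/mol in electronic energy above the separated molecules at PBE0-D3(BJ)/def2-SVP//B3LYP-D3(BJ)/def2-SVP in the gas phase. The blind forecast of 19.0 kcal/mol for the barrier in electronic energy above the separated molecules at PBE0-D3(BJ)/def2-SVP//B3LYP-D3(BJ)/def2-SVP in the gas phase came out 2.0 kcal/mol too high, which counts as a hit. B3LYP-D3(BJ)/def2-SVP puts this step's barrier too low: on the same geometries ωB97M-V/def2-TZVP gives 25.8 kcal/mol. For steps of this kind ωB97M-V/def2-TZVP puts the reaction energy about 8 kcal/mol higher than PBE0-D3(BJ)/def2-SVP does, which would make it about -29 kcal/mol for this step.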